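Drawn structures first: `[C@H]1(C=C(c2cnn(n2)C[C:6]#[CH:7])CNC1)C.c1c([N:8]=[N+:9]=[N-:3])ccc(c1)OC>>c1(-[n:8]2[c:6]([cH:7][n:3][n:9]2)Cn2nc(cn2)C2=C[C@H](CNC2)C)ccc(cc1)OC`. The substrate on the left has a terminal alkyne: C7 bears the hydrogen, and C6 bears a methylene group. That methylene group is bonded to a nitrogen of a five-membered ring with three nitrogens. This ring in turn carries a six-membered ring that holds one nitrogen and a methyl group. The anisyl azide has the chain N8, N9, N3, with N8 on the aryl ring and the methoxy group para to it. Two bonds form: C7-N3 and C6-N8. In the product, N8 keeps the aryl ring and C6 keeps the methylene group, on neighbouring ring atoms.

As drawn, the step is a cycloaddition of an azide to a terminal alkyne that gives the 1,5-triazole.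

The forecaster saw the structures, the changing bonds, the method and what was asked, but no number. The forecaster judged the alkyne unactivated apart from a mild inductive pull from the triazolylmethyl group. It expected no strong polar assistance. The forecaster thought the methoxy group would change little. The forecaster reasoned that the azide would have to bend and the alkyne distort strongly before much bonding was repaid. Putting the aryl group next to the methylene group should add a slight cost. Weak contacts between the heterocycle and the aryl ring should stabilise the bound partners, and that gain should be largely lost at the compact transition state. The forecaster concluded that this loss would raise the apparent barrier.

The forecaster reasoned that both forming bonds would be long at the saddle point. It reasoned that the terminal N3 was unhindered and, mistakenly, that it carried much of the azide's nucleophilic character, though the nucleophilic end of an azide is the substituted nitrogen, here N8. It expected C7-N3 to be the shorter of the pair. It reasoned that N8 was hindered by the aryl group and approached a substituted carbon. It expected C6-N8 to be the longer one.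

A neural network potential named OrbMol v2 supplied both energies and geometries. The potential was built to copy ωB97M-V with def2-TZVPD. A small network taught on related steps at the potential's target DFT level corrected geometries and energies alike. Gas-phase electronic energy is meant, counted from the complex of the two partners. Charges and Wiberg bond orders stem from GFN2-xTB.

Now the height of the step. The calculation puts it at an activation barrier of 22.6 kcal/mol. The blind forecast of 22.0 kcal/mol for the barrier came out 0.6 kcal/mol too low. For the overall energy balance, the step comes with a -67.6 kcal/mol reaction energy, between the minima at either end. Just one starting conformer and arrangement of the partners was followed.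

On to the bonding at the saddle point, which shows C7-N3 with a bond order of 0.30 at the transition state and C6-N8 with a bond order of 0.23. Inside the two partners, the same structure has C7-C6 with a bond order of 2.58 and N9-N3 with a bond order of 2.05.

As a yardstick for the distances, the two new bonds come to a C7-N3 distance of 1.36 Å at the path's product end and a C6-N8 distance of 1.36 Å in the path's last minimum. The optimised saddle point shows C7-N3 of length 2.07 Å. The guess of 2.00 Å for C7-N3 proved 0.07 Å too short. On the aryl side, the bond to C6 stands at a C6-N8 distance of 2.18 Å at the transition state. The guess of 2.25 Å for C6-N8 turned out 0.07 Å too long.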